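Student: Which bonds change in this step, and how high is its barrier: `C[S@:9](=O)[O:5][CH2:6][C:3]#[C:1]C1OCCO1>>C[S@:9](=O)(=[O:5])[C:1](C1OCCO1)=[C:3]=[CH2:6]`?

Tutor: Start with the left side of the drawing. The sulfur S9 carries a methyl group and an oxo oxygen, and its other oxygen, O5, links it to the methylene carbon C6. C6 sits on the alkyne carbon C3, and the other alkyne carbon, C1, bears the dioxolane ring. As drawn, from left to right, this step is a [2,3] rearrangement of a propargyl sulfinate to an allenyl sulfone. Now compare the right side. S9 is bonded to C1, and O5 has parted from C6, which means that C1-S9 forms and C6-O5 breaks. As drawn, C3-C6 rises to a double bond, O5-S9 rises to a double bond, and C1-C3 goes from triple to double. At the transition state the reacting atoms form a ring of five atoms.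

How long are the two key bonds there? The optimised structure has lengths of 1.89 Å for C1-S9 and 1.64 Å for C6-O5 at the transition state. For comparison, the ends of the path hold C6-O5 at 1.43 Å at the reactant end of the path and C1-S9 at 1.82 Å at the product end of the path.

Which of the two has come further? The bond orders are of Wiberg's kind, in the IAO basis and the charges are IAO charges, at B3LYP-D3(BJ)/def2-SVP. At the transition state, C1-S9 is further along than C6-O5. In numbers, C1-S9 stands at 91% of its change in bond order at the transition state, and C6-O5 stands at 30% of its change in bond order. The calculation reports a synchronicity of 0.50 at the transition state.

Where does this point lie between reactant and product? This is a late transition state.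

What happens to the charges on the atoms joining up? Against 1.23 e on S9 at the reactant end of the path, the transition state has 1.71 e on S9 at the transition state. Carbon C1 starts with -0.08 e on C1 at the reactant end of the path and reaches the transition state with -0.26 e on C1 at the transition state.

Now your question about the height. Energies are given in electronic energy at ωB97M-V/def2-TZVP//B3LYP-D3(BJ)/def2-SVP in the gas phase, unless something else is named, and a barrier is counted from the minimum at the reactant end of the path. The calculation gives a barrier of 20.6 kcal/mol at ωB97M-V/def2-TZVP//B3LYP-D3(BJ)/def2-SVP in the gas phase, in electronic energy, above the minimum at the reactant end of the path.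

And where does the step end? It ends with a reaction energy of -16.3 kcal/mol at ωB97M-V/def2-TZVP//B3LYP-D3(BJ)/def2-SVP in the gas phase, in electronic energy, between the minima at the two ends of the path.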